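A: The step as drawn is `c1cc(ccc1NC(=O)c1c[n:5]cc2n1c(-c1ccc(cc1)O)nn2)O.[CH3:6][Br:4]>>c1cc(-c2nnc3n2c(c[n+:5]([CH3:6])c3)C(Nc2ccc(O)cc2)=O)ccc1O.[Br-:4]`. The substrate has a six-membered ring fused to a five-membered ring. N5 sits in the ring that bears the amide group and carries no substituent of its own. On each side of N5 stands a ring carbon with one hydrogen. C6 bears three hydrogens and Br4.

B: Which bonds change?

A: N5-C6 forms and C6-Br4 breaks. The products are a ring cation with the formal positive charge on N5, and bromide. What happens here is an SN2 attack on an alkyl halide by the ring nitrogen of a pyridine-type heteroarene.

B: Both changes meet at the one methyl carbon. How long is each bond at the saddle point?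

A: The computed geometry has N5-C6 measuring 1.85 Å and C6-Br4 at 2.53 Å in the transition structure. Beside these stand C6-Br4 at 1.94 Å at the reactant end of the path and N5-C6 at 1.50 Å at the path's product end. For the next question, GFN2-xTB provided the Wiberg bond orders and the charges.

B: Then what are the two bond orders in that structure?

A: The calculation puts them at an N5-C6 bond order of 0.50 at the saddle and a C6-Br4 bond order of 0.42.

B: Which partner gives electrons, and which receives them?

A: The substrate has given up charge at the transition state, and the bromomethane has taken up charge at the saddle point.

B: That leaves the energy. How high is the barrier?

A: The neural network potential OrbMol v2 gave energies and structures. Here counting starts at the partners' complex, with gas-phase electronic energy, unless noted. For this step the computed result is a barrier that comes to 33.5 kcal/mol. The path started from a single starting conformer. The potential stands in for ωB97M-V in def2-TZVPD.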